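`N[NH:8][CH:1]=[CH2:2]`

An amino group and a vinyl unit share N8 in the step `N[NH:8][CH:1]=[CH2:2]>>N[N@H+:8]1[CH2:2][CH-:1]1`, with C1 as the vinyl carbon bonded to that nitrogen and C2 as the terminal carbon. The steps classed with this one are steps that start from one molecule, taken from a public data set and computed anew; they share one pattern of bonds with it: a carbon-nitrogen bond forms and a carbon-carbon double bond becomes a single bond. The sorting looks at the changing bonds and at which of them share an atom, at nothing beyond in the molecule; the members hold up to 10 non-hydrogen atoms.

The reactant is vinylhydrazine, an open chain of two nitrogens and two carbons with no formal charge. N8 is the inner nitrogen: it carries one hydrogen, the amino group and C1. C1 carries one hydrogen and is the inner carbon of the double bond, the only multiple bond in the molecule. C2 is the methylene end of that double bond. The amino group is attached to N8 alone and has no bond to either carbon. N8, C1 and C2 stand in a row, with N8 and C2 at its two ends. N8-C2 forms between those ends, and C1-C2 drops to a single bond. The product holds a three-membered ring of one nitrogen and two carbons. In that ring N8 bears a positive formal charge, its hydrogen and the amino group; with four different neighbours, it is drawn as a stereocentre of one specified handedness. C1 bears a negative formal charge and one hydrogen, and C2 is a ring methylene.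

In this class one molecule passes through the saddle point; level, geometries and harmonic frequencies: B3LYP-D3(BJ)/def2-SVP, gas phase; both barriers count from the minimum at the reactant end of the path. No vibration is ever at rest; what all of them keep at absolute zero is the zero-point energy, and its change enters the barrier. In electronic energy the barrier is 77.5 kcal/mol, with zero-point energy 75.8 kcal/mol: this step's correction comes to -1.7 kcal/mol. Over 77 counted steps of the class: a median correction of -2.0 kcal/mol, -2.7 kcal/mol to -1.3 kcal/mol for four in five; this step's correction lies inside that range. A margin of 0.7 kcal/mol around the electronic barrier less 2.0 kcal/mol took in at least four in five of these steps: keep it for a further step. Checked on this step itself: 75.5 kcal/mol from the rule, 75.8 kcal/mol from the calculation, a distance of 0.3 kcal/mol, inside the margin.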